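In the reaction `C[C:1](F)=[C:6]=O.CCC[CH:5]=[O:7]>>CCC[C@H:5]1[C@:1](C)(F)[C:6](=O)[O:7]1`, a methyl group and a fluorine atom sit on C1 of the ketene, and C1 is doubly bonded to C6, which also carries the terminal oxygen through a second double bond. In butanal, C5 bears a propyl chain and a hydrogen atom and is doubly bonded to O7. Counting neighbours in the two partners gives three for C1, two for C6, three for C5 and one for O7.

On the product side, these four atoms stand in a four-membered ring. Reading round it, C1 is bonded to C5, C5 to O7, O7 to C6 and C6 to C1. The terminal oxygen of the ketene remains on C6 as a carbonyl oxygen outside the ring, so C6 and O7 belong to an ester group built into the ring. The propyl chain and the hydrogen atom remain on C5, and the methyl group and the fluorine atom remain on C1. Both C1 and C5 carry four different substituents in the product, and the drawing fixes the configuration at each of them.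

The neighbour count now gives the bookkeeping of the step. C1 and C5 each take a fourth neighbour, C6 takes a third and O7 takes a second. Two bonds form, and every atom joined to another in a partner stays joined to it in the product. The two partners are therefore linked at two places, carbon to carbon at one and carbon to oxygen at the other.

No structure was relaxed in a solvent: each number there rests on single points at the gas-phase geometries and is set against the gas phase; energies are electronic, at B3LYP-D3(BJ)/def2-SVP, the barrier counted from the complex of the two partners; 0.5 kcal/mol or less counts as about the same. The calculation gives this step a barrier of 20.4 kcal/mol in the gas phase. The conductor-like model lowers the barrier by 1.2 kcal/mol in acetonitrile and lowers it by 0.7 kcal/mol in toluene. SMD lowers the barrier by 1.5 kcal/mol in acetonitrile and lowers it by 0.7 kcal/mol in toluene. For each solvent the two continuum models, the conductor-like one and SMD, give barriers within 0.5 kcal/mol of each other. The charges are IAO charges. As drawn, C1 is the ketene carbon bearing the methyl group and the fluorine atom, C6 is the ketene carbon bearing the terminal oxygen, C5 is the aldehyde carbon bearing the propyl chain and O7 is the aldehyde oxygen; C1-C5 and C6-O7 form, C1-C6 drops to a single bond and C5-O7 drops to a single bond. The labelled atoms bear about as much charge, whatever its sign, at the transition state as at the reactant end of the path. Take 100 steps computed alike whose labelled atoms bear about as much charge, signs aside, at the transition state: acetonitrile in the conductor-like model lowers the barrier in 51 of them, leaves it about the same in 33 and raises it in 16; this step is among the 51 with the lower barrier; in SMD acetonitrile lowers this step's barrier.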